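`C/[N+:3]([CH2-:4])=[CH:1]\[C:9](C)=O.CO[C:6]#[C:5]C`

Take the two bonds that have to be made, C1-C6 and C4-C5, and find their atoms in the reaction as drawn: `C/[N+:3]([CH2-:4])=[CH:1]\[C:9](C)=O.CO[C:6]#[C:5]C>>CO[C:6]1=[C:5](C)[CH2:4][N:3](C)[C@H:1]1[C:9](C)=O`. As drawn, from left to right, this step is a 1,3-dipolar cycloaddition of an azomethine ylide to an alkyne. What has to be broken? Only multiple bonds are touched: the triple bond C5-C6 becomes a double bond, and the double bond between C1 and N3 becomes a single bond. What does the ylide carry? N3 bears a methyl group and a formal positive charge. Its other carbon neighbour is C4, a methylene end with a formal negative charge. C1 bears one hydrogen and an acetyl group, whose carbonyl carbon is C9. And the partner? It is an alkyne with a methoxy group on C6 and a methyl group on C5. Which end goes where? C1 joins the methoxy end, C6, and C4 joins the methyl end, C5. What is new in the product? A five-membered ring, in which N3 is a neutral amine nitrogen with three single bonds and C1 is a stereocentre. Counted from the separated molecules: electronic energies, gas phase, geometries from B3LYP-D3(BJ)/def2-SVP throughout. This step's barrier is 11.0 kcal/mol at B3LYP/def2-SVP and 2.6 kcal/mol at B3LYP-D3(BJ)/def2-SVP: it moves by -8.4 kcal/mol. Its class, 209 steps computed alike, has a median of -8.3 kcal/mol for that change, with eight of ten from -10.0 kcal/mol to -6.9 kcal/mol: this step lies inside that span. On a next step computed alike the B3LYP/def2-SVP barrier and the class's median together estimate the barrier that B3LYP-D3(BJ)/def2-SVP would give, allowance 1.7 kcal/mol: in eight of ten cases or more a counted step stayed within the allowance. This step's own barriers, 11.0 kcal/mol at B3LYP/def2-SVP and 2.6 kcal/mol at B3LYP-D3(BJ)/def2-SVP, differ by 8.4 kcal/mol; the sum with the median, 2.7 kcal/mol, is 0.1 kcal/mol off, within the allowance. The 209 steps counted do not include this step.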